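`CC(=O)O[C@H:5]1[CH2:4][C:1](c2ccccc2)=[N:8]1`

Bonds to account for. C4-C5 breaks, and it is the one bond that goes outright. C4-C1 rises to a double bond, N8-C5 rises to a double bond, and C1-N8 drops to a single bond. No new bond forms between atoms that were apart.

The step as drawn: `CC(=O)O[C@H:5]1[CH2:4][C:1](c2ccccc2)=[N:8]1>>CC(=O)O/[CH:5]=[N:8]\[C:1](c1ccccc1)=[CH2:4]`. The step drawn here, read from left to right, is a four-electron ring opening of a 1-azetine.

Reading the left side: the reactant holds a four-membered ring. Its atoms, going round, are C1, N8, C5 and C4. C1 carries the phenyl group and has its double bond to N8. C5 carries the acetoxy group and one hydrogen, is bonded to N8 and C4, and is a stereocentre. C4 is a methylene between C1 and C5.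

Reading the right side: the ring is gone, and an open chain runs C4, C1, N8, C5. The phenyl group is still on C1 and the acetoxy group still on C5. C4 is now a methylene end with its double bond to C1, and C5 has its double bond to N8. C4 carries two hydrogens on both sides and C5 one on both sides, so no hydrogen moves. All the change sits in the four ring atoms.

Two conventions for these notes. Barriers are counted from the minimum at the reactant end of the path; unless something else is named they are given in electronic energy, in the gas phase, at B3LYP-D3(BJ)/def2-SVP. By bond order is meant the Wiberg bond order in the IAO basis.

Take C4-C5, the bond that has to break: at 4% of the stretch of the path in which the bonds change the electronic energy at B3LYP-D3(BJ)/def2-SVP in the gas phase is 17.8 kcal/mol above the minimum at the reactant end of the path, with C4-C5 at 1.76 Å (bond order 0.91).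

Where does the transition state lie on the path? The transition state comes at 50% of the stretch of the path in which the bonds change.

How high is it? The calculation finds a barrier in electronic energy above the minimum at the reactant end of the path at B3LYP-D3(BJ)/def2-SVP in the gas phase that comes to 39.9 kcal/mol. Beside it stands a barrier in electronic energy above the minimum at the reactant end of the path at ωB97M-V/def2-TZVP//B3LYP-D3(BJ)/def2-SVP in the gas phase that comes to 43.7 kcal/mol.

How far have the bond changes come there? Judged by how far the bond changes have come, the transition state is central.

In how many stages do the bonds change? Along the path the bonds change in one stage.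

Back to C4-C5: at 98% of the stretch of the path in which the bonds change the electronic energy at B3LYP-D3(BJ)/def2-SVP in the gas phase is 19.1 kcal/mol above the minimum at the reactant end of the path, with C4-C5 at 2.50 Å (bond order 0.10). At 98% of that stretch the path is not yet at its end: the energy there lies 24.6 kcal/mol above the minimum at the product end of the path. The calculation gives a reaction energy of -5.5 kcal/mol in electronic energy between the minima at the two ends of the path at B3LYP-D3(BJ)/def2-SVP in the gas phase.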